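In `C=CC(=O)OC[CH:5]=[CH2:4]` the reacting double bond is C4-C5, the allyl end of an acrylate ester. C4 is a methylene end with two hydrogens and no other group. C5 bears one hydrogen and a methylene group joined to the ester oxygen, and that oxygen carries the acryloyl group with the molecule's second carbon-carbon double bond. The partner, `[N-:6]=[N+:9]=[O:7]`, is a chain of three atoms with nothing else attached: N9 stands in the middle with a formal positive charge, N6 at one end with a formal negative charge, and O7 at the other end, double-bonded to N9. The step as drawn is `[N-:6]=[N+:9]=[O:7].C=CC(=O)OC[CH:5]=[CH2:4]>>C=CC(=O)OC[C@@H:5]1[N:6]=[N:9][O:7][CH2:4]1`. As drawn, from left to right, this step is a 1,3-dipolar cycloaddition of nitrous oxide to an alkene. Two bonds form: O7-C4 and N6-C5. In the same step O7-N9 drops to a single bond, and C4-C5 drops to a single bond. The product `C=CC(=O)OC[C@@H:5]1[N:6]=[N:9][O:7][CH2:4]1` has a new five-membered ring; C4 now bears O7, and C5 now bears N6 and is a stereocentre as drawn. Counted from the separated molecules: electronic energies, gas phase, geometries from B3LYP-D3(BJ)/def2-SVP throughout. +5.7 kcal/mol: by so much this step's barrier moves from B3LYP-D3(BJ)/def2-SVP, 22.1 kcal/mol, to ωB97M-V/def2-TZVP, 27.8 kcal/mol. The median move among 284 steps of its class computed alike is +5.4 kcal/mol; eight of ten are found in the span from +4.5 kcal/mol to +6.1 kcal/mol: this step lies inside that span. On a next step computed alike the B3LYP-D3(BJ)/def2-SVP barrier and the class's median together estimate the barrier that ωB97M-V/def2-TZVP would give, allowance 0.9 kcal/mol: eight of ten or more of the steps counted came within the allowance. Left as they are, this step's two barriers are 5.7 kcal/mol apart; with the median added the sum reads 27.5 kcal/mol and misses by 0.3 kcal/mol: within the allowance. This step is one of the 284 steps counted.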